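In `NC(=O)[C:6](CCCC/[CH:9]=[CH:2]/[CH:7]=[CH2:3])=[CH2:8]>>NC(=O)[C@@:6]12CCCC[C@H:9]1[CH:2]=[CH:7][CH2:3][CH2:8]2` the bonds to make are C3-C8 and C9-C6, while C2-C9, C3-C7 and C8-C6 each drop to a single bond. The step drawn here, read from left to right, is an intramolecular Diels-Alder reaction.

The reactant `[CH2:3]=[CH:7]/[CH:2]=[CH:9]/CCCC[C:6](=[CH2:8])C(N)=O` is one open chain that carries both reacting parts. At one end lies the diene, four carbons in a row: C9, C2, C7 and C3. C9 and C2 are joined by a double bond, C7 and C3 by another, and a single bond links C2 to C7. C3 is a methylene end, C2 and C7 each carry one hydrogen, and C9 carries one hydrogen and the tether. At the other end lies the dienophile, the double bond C8-C6. C8 is a second methylene end. C6 carries no hydrogen: it bears the amide group, whose nitrogen has two hydrogens, and the tether. That tether is a run of four methylene carbons from C6 to C9, with no other group on it.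

C3-C8 joins the two methylene ends, C9-C6 joins the two carbons that hold the tether, and C7-C2 rises to a double bond. The product `NC(=O)[C@:6]12[CH2:8][CH2:3][CH:7]=[CH:2][C@@H:9]1CCCC2` has two new six-membered rings that share C9-C6: one holds the C7-C2 double bond, and the other is closed by the tether. C6 now bears the amide group and three ring carbons, C9 bears one hydrogen and three ring carbons, and both are drawn as stereocentres.

Barriers from the reactant at its lowest located minimum, in electronic energy, in the gas phase, on geometries optimised at B3LYP-D3(BJ)/def2-SVP. This step's barrier is 21.9 kcal/mol at B3LYP-D3(BJ)/def2-SVP and 24.4 kcal/mol at B3LYP-D3(BJ)/def2-TZVP: it moves by +2.5 kcal/mol. The class's own record, 329 steps computed alike: a median move of +2.9 kcal/mol, eight of ten from +1.6 kcal/mol to +4.2 kcal/mol: this step lies inside that span. A next step of this class computed alike: its barrier at B3LYP-D3(BJ)/def2-SVP plus the class's median, give or take 1.3 kcal/mol, is what to expect at B3LYP-D3(BJ)/def2-TZVP: it held in eight of ten or more of these steps. For this step the sum is 24.8 kcal/mol and the barrier at B3LYP-D3(BJ)/def2-TZVP 24.4 kcal/mol: 0.4 kcal/mol apart, within the allowance.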